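Student: Which bonds change in `C[N+:6]([B-:9](F)(F)[CH2:4][C:3](C1CC1)=[CH2:1])=[CH2:5]>>C[N:6]([B:9](F)F)[CH2:5][CH2:1][C:3](C1CC1)=[CH2:4]`?

Tutor: C1-C5 has to form and C4-B9 has to break. As drawn, from left to right, this step is a transfer of the allyl group from boron to the imine carbon within the adduct of an allylborane with an imine, over a ring of six, giving an aminoborane. In the reactant, N6 carries a formal positive charge and bears a methyl group, the boron atom B9 and a double bond to the methylene carbon C5. B9 carries a formal negative charge and bears two fluorines, N6 and the methylene carbon C4. C4 is bonded to C3, which bears a cyclopropyl group and a double bond to the methylene carbon C1. Besides the two bonds already named, C1-C3 drops to a single bond, C3-C4 rises to a double bond, and N6-C5 drops to a single bond. At the saddle point, the ring of six reacting atoms is a chair. The product `[CH2:4]=[C:3]([CH2:1][CH2:5][N:6](C)[B:9](F)F)C1CC1` has a new chain of two methylene carbons, C1 and C5, running from C3 to N6. C4 is now the terminal carbon of the double bond at C3, while N6 and B9 carry no formal charge, and B9 bears two fluorines and N6.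

Electronic energies in the gas phase, barriers from the reactant at its lowest located minimum; both levels on geometries from B3LYP-D3(BJ)/def2-SVP. At M06-2X/def2-TZVP this step's barrier is 5.1 kcal/mol, at ωB97M-V/def2-TZVP 5.8 kcal/mol: a move by +0.7 kcal/mol. The median move among 192 steps of its class computed alike is +0.9 kcal/mol; the middle eight tenths reach from +0.5 kcal/mol to +1.2 kcal/mol: this step lies inside that span. What carries over to a next step computed alike is the barrier at M06-2X/def2-TZVP plus the class's median, with an allowance of 0.4 kcal/mol, as an estimate of the barrier at ωB97M-V/def2-TZVP: eight of ten or more of the steps counted came within the allowance. This step's own two misses: 0.7 kcal/mol with nothing added, 0.2 kcal/mol with the median added (6.0 kcal/mol against 5.8 kcal/mol); the second is within the allowance. This step belongs to the 192 steps counted.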